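Start with the groups at the reacting atoms in `N#CC[N:1]=[N+:7]=[N-:4].CO[C:6]#[CH:3]>>CO[c:6]1[n:1](CC#N)[n:7][n:4][cH:3]1`: N1 carries a methylene that bears a cyano group, C6 carries a methoxy group, and C3 carries a hydrogen. As drawn, from left to right, this step is a 1,3-dipolar cycloaddition of an azide to an alkyne.

The left-hand molecule `N#CC[N:1]=[N+:7]=[N-:4]` is a short chain: the cyano group, a methylene, then the three azide nitrogens N1, N7 and N4 in a row. N7 is drawn with a formal plus charge and N4, at the outer end of the row, with a formal minus charge. Neither N7 nor N4 bears a substituent. The other molecule `[CH:3]#[C:6]OC` is an alkyne with a triple bond between C6 and C3. The oxygen of the methoxy group is attached to C6, and C3 is the open end with its hydrogen.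

Two bonds form in this step, N1-C6 and N4-C3. The substituted end of the azide meets the carbon with the methoxy group, and the bare end of the azide meets the carbon with the hydrogen. At the saddle point the reacting atoms form a ring of five atoms. Three bonds already present each drop in bond order: N1-N7, N7-N4 and C6-C3. The cyano group and the methoxy group stay as they are, outside the bonds that change.

The molecule on the right, `CO[c:6]1[cH:3][n:4][n:7][n:1]1CC#N`, has a new five-membered ring of three nitrogens and two carbons, closed by those two new bonds. In it N1 bears the cyanomethyl group, C6 the methoxy group and C3 its hydrogen, and the formal charges of the azide are gone.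

On geometries from B3LYP-D3(BJ)/def2-SVP throughout: electronic energies in the gas phase, with barriers from the separated molecules. At B3LYP-D3(BJ)/def2-SVP this step's barrier is 11.4 kcal/mol, at ωB97M-V/def2-TZVP 16.6 kcal/mol: a move by +5.2 kcal/mol. That move has a median of +5.8 kcal/mol in its class (125 steps computed alike) and runs from +5.1 kcal/mol to +6.7 kcal/mol in eight of ten: this step lies inside that span. The barrier at B3LYP-D3(BJ)/def2-SVP with the class's median added came within 0.9 kcal/mol of the barrier at ωB97M-V/def2-TZVP in eight of ten or more of these steps: allow for as much on a next step of the class. This step's own sum, 17.2 kcal/mol, misses its barrier at ωB97M-V/def2-TZVP by 0.6 kcal/mol: within the allowance.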